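`[nH:7]1[c:1]2c(nc[n:9][c:5]2-[c:8]2[c:3]([CH3:4])ccc[cH:2]2)n(-c2c(cccc2C)C)c1=O`

A five-membered ring bearing a carbonyl group shares one bond, at C1, with a six-membered ring that holds N9 and a second nitrogen, and a single bond joins C5 of that six-membered ring to C8 of a benzene ring carrying one methyl group: `[nH:7]1[c:1]2c(nc[n:9][c:5]2-[c:8]2[c:3]([CH3:4])ccc[cH:2]2)n(-c2c(cccc2C)C)c1=O`. The second nitrogen of the five-membered ring carries a dimethylphenyl group, on the far side of the bicycle from C5, while the nitrogen attached to C1 carries H7. The moving part is the methyl-bearing benzene ring, which turns about C8-C5 and comes to rest in a form drawn like the first. The step is a biaryl-type turn through the plane. Around C8-C5, C1 belongs to a fused ring, N9 is bare, C3 bears a methyl group and C2 bears a hydrogen. A neural network potential named OrbMol v2 provided both geometries and energies.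

Given only the drawing and the motion, the forecaster set aside the distant dimethylphenyl group and attended to the two flanks of the pivot bond. On one flank the methyl on C3 had to pass N9, and the forecaster judged this the easiest passage a methyl group could have, as that nitrogen carried a lone pair rather than a hydrogen, the methyl could rock one hydrogen away, and the angle at the pivot could open. On the other flank H2 had to meet H7, a contact the forecaster thought softened by the way the five-membered ring splayed H7 outward, though slightly polar, with a positive hydrogen facing a mildly positive one. The start was taken to be clearly twisted, forced apart by the lone ortho methyl yet short of perpendicular given the small nitrogen side, perhaps with H7 tilting toward the aryl face. Going flat was thought to regain conjugation across the pivot bond and to offset part of the strain. Adding a modest cost at the methyl, a small cost at the two hydrogens and the conjugation gain, the forecaster committed to a figure for the barrier.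

The calculation traced the turn from one minimum over a saddle point to the next minimum. The twist of one ring against the other moves from about 50° through 0° at the saddle to about 50°. At the transition state C3 faces N9 and C2 faces C1. At the saddle point the torsion angle C3-C8-C5-C1 comes to 180°. The potential stands in for ωB97M-V/def2-TZVPD. Each flank of the pivot has its own contact in the passage. Where C3 passes N9, the nearest approach is H4···N9 at 2.51 Å. Where C2 passes C1, the nearest approach is H2···H7 at 1.75 Å. At the transition state C8-C5 comes to 1.49 Å; it is 1.48 Å before the turn and 1.48 Å after the turn. The angle C8-C5-C1 goes from 122° before the turn to 126° at the saddle and to 122° after the turn. Barriers start from the starting minimum, as gas-phase electronic energy. The turn meets a 6.6 kcal/mol barrier. The path was traced from a single starting conformer. On the barrier the forecaster gave 5.5 kcal/mol, which is 1.1 kcal/mol too low. The end minus the start comes to 0.1 kcal/mol, and the two count as level. The guess for the twist at the start, 52°, lay about 2° too wide. Only this passage was computed, not the one that brings C3 past C1.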